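I start with the drawing. `[CH:5]1C[C@@H](C(O)=O)[C@H]2ON=C([C@@H]12)c1ccc(cc1)Cl.O=C([CH:7]=[CH2:4])OC>>[C@@H]12[C@@H](C(=NO1)c1ccc(cc1)Cl)[C@@H:5](C[C@H]2C(=O)O)[CH2:4][CH:7]C(=O)OC`

C5 is a ring carbon with one hydrogen and an unpaired electron. Its neighbours are a methylene carbon and a ring-fusion carbon. That ring-fusion carbon bears the carbon of the carbon-nitrogen double bond, and the chlorophenyl group sits on that same carbon. The carboxylic acid group sits beyond the methylene carbon, two ring bonds away from C5. The substrate holds two fused five-membered rings. In the methyl acrylate, C4 is the methylene end of the double bond. C7 is the other end, and it carries the ester group.

In kind, the step is an attack of a carbon radical on an alkene that bears an acceptor group.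

I list the changes. One bond forms: C5-C4. C4-C7 turns into a single bond. Nothing breaks. In the product, the unpaired electron sits on C7, next to the ester group.

Two questions now. How long is the new bond at the saddle point? How much has the double bond stretched there? I take the new bond. The calculation gives C5-C4 of length 2.32 Å in the transition structure, against C5-C4 at 1.54 Å at the end of the path. Now the double bond. I set three lengths side by side: C4-C7 at 1.33 Å at the reactant end, C4-C7 at 1.35 Å at the transition state and C4-C7 at 1.48 Å at the product end of the path.

Next, the energies. Here, energies are gas-phase electronic energy, counted from the complex of the two partners. Both energies and geometries were produced by OrbMol v2, which is a neural network potential.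

How high is the climb? This step has a barrier of 6.9 kcal/mol. And the balance of the whole step? I write down a reaction energy of -26.4 kcal/mol, between the path's two minima. The barrier counts from one arrangement and conformer of the partners, and a lower one is not ruled out. The potential mimics ωB97M-V in def2-TZVPD.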